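`CO[c:2]1[nH]cn[cH:1]1`

Start with the ring as drawn. All four members are five-membered rings with two nitrogens, one of them carrying its own hydrogen, and the two reacting carbons sit side by side. C1 carries the hydrogen H1 and is bonded on its other side to the bare ring nitrogen. C2 is bonded on its other side to the nitrogen that carries a hydrogen, and C2 also holds the one group that varies. The methoxy member makes the point: `CO[c:2]1[nH]cn[cH:1]1>>CO[C@@H:2]1NC=[N+]=[C-:1]1`. H1 leaves C1 and lands on the neighbouring carbon, so C1-H1 breaks and C2-H1 forms. The three reacting atoms C1, C2 and H1 make up a three-membered ring at the transition state. In the drawn product C2 has four single bonds, and C1 is left with a formal negative charge next to a nitrogen with a formal positive charge.

What differs from one member to another sits directly on C2, the carbon that receives H1. In `CO[c:2]1[cH:1]nc[nH]1` it is a methoxy group, in `O=C[c:2]1[cH:1]nc[nH]1` a formyl group, in `O[c:2]1[cH:1]nc[nH]1` a hydroxy group, and in `[cH:1]1[cH:2][nH]cn1` just a hydrogen. As drawn, the members fall into groups by the atom attached to C2. The methoxy and hydroxy members attach through an oxygen with lone pairs. The formyl member attaches through a carbonyl carbon. The hydrogen member has nothing there but a second hydrogen, and its product carries a methylene at C2: `[C-:1]1=[N+]=CN[CH2:2]1`. The varied group stays one bond away from C1 throughout.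

What would one expect from these drawings? The forecaster pictured H1 crossing as a bridge short of electrons, with C2 having to push electron density toward it. It reasoned that a group feeding density into C2 should bring the barrier down, and that a group pulling density out of the ring should push it up. The two oxygen groups were expected to help through their lone pairs, and the forecaster thought their pull through the single bonds would also steady the negative charge at C1 once C2 is tetrahedral. The forecaster judged methoxy to be the slightly stronger donor, because the alkyl group would enrich the oxygen, and so it expected methoxy at the bottom with hydroxy just above. The hydrogen member was expected in the middle, with nothing to help or hinder. The forecaster reasoned that the formyl group would drain C2 and would lose its conjugation with the ring as C2 goes tetrahedral, so that this member should come out on top.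

Now for the energies, and a word on how they are counted: the level is ωB97M-V/def2-TZVP//B3LYP-D3(BJ)/def2-SVP in the gas phase and the energies are given in electronic energy, unless something else is named; a barrier is counted from the minimum at the reactant end of the path. On the sequence of the four barriers, the forecast that the barriers would rise in the order the methoxy member, the hydroxy member, the hydrogen member and the formyl member does not hold: in rising order of the barrier: the hydroxy member, 76.1 kcal/mol; the methoxy member, 77.8 kcal/mol, and the hydrogen member, 78.4 kcal/mol, about the same; the formyl member, 82.9 kcal/mol. At this level the four members span a range of 6.8 kcal/mol between the lowest and the highest value of the barrier in the series.

What does each member pay to reach its product? The calculation puts them, in rising order of the reaction energy between the minima at the two ends of the path at ωB97M-V/def2-TZVP: the hydrogen member, 67.8 kcal/mol, and the hydroxy member, 68.1 kcal/mol, about the same; the methoxy member, 71.6 kcal/mol; the formyl member, 73.8 kcal/mol. Does the reaction energy go along with the barrier here?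

Among the four members, in every pair that differs in both, the lower barrier at ωB97M-V/def2-TZVP goes with the lower reaction energy between the minima at the two ends of the path; in one further pair the barrier differs though the reaction energy does not.

Now the transition states themselves. One convention is needed for that: by bond order is meant the Wiberg bond order in the IAO basis, at B3LYP-D3(BJ)/def2-SVP. At this level, the transition state is late in all four members. For the methoxy member the calculation gives that C2-H1 has made 68% of its change in bond order at the transition state of the methoxy member, and that C1-H1 has made 72% of its change in bond order. Set side by side, C1-H1 and C2-H1 are about equally far along at the transition state of the methoxy member. The hydroxy member has the same kind of atom on C2; here on average the two forming and breaking bonds stand at 69% of their change in bond order at the transition state of the hydroxy member, and C1-H1 and C2-H1 are about equally far along at the transition state of the hydroxy member. For the formyl member the calculation finds that on average the two forming and breaking bonds stand at 64% of their change in bond order at the transition state of the formyl member. For the hydrogen member it finds that on average the two forming and breaking bonds stand at 62% of their change in bond order at the transition state of the hydrogen member.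

How evenly do the two bonds to H1 change? The calculation gives a synchronicity of 0.97 at the transition state of the methoxy member and a synchronicity of 0.97 at the transition state of the hydroxy member. For the other two it gives a synchronicity of 0.96 at the transition state of the formyl member and a synchronicity of 0.96 at the transition state of the hydrogen member.

A chemist who thinks in distances will want the new bond itself. In the two members with oxygen on C2, the optimised saddle points show C2-H1 at 1.22 Å at the transition state of the methoxy member and C2-H1 at 1.22 Å at the transition state of the hydroxy member. In the remaining two members the same geometries show C2-H1 at 1.24 Å at the transition state of the formyl member and C2-H1 at 1.24 Å at the transition state of the hydrogen member.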